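The forecaster could see the structures and the bonds that change, and it could see no number of the calculation. It had to reason from connectivity alone, with every energy and every distance of the path hidden from it.

The step as drawn is `N#C[C:5]1=[CH:2]C[CH:1]=[CH:9]1.C[C:7]#[C:6]C#N>>C[C:7]1=[C:6](C#N)[C@@H:1]2C[C@H:2]1[C:5](C#N)=[CH:9]2`.

As drawn, from left to right, this step is a Diels-Alder reaction with an alkyne as the dienophile.

Partner A is `N#C[C:5]1=[CH:2]C[CH:1]=[CH:9]1`, which bears C1, C2, C5 and C9, and partner B is `C[C:7]#[C:6]C#N`, which bears C6 and C7.

Partner A is a five-membered ring. Its two double bonds are C5-C2 and C9-C1, C5 and C9 are directly bonded, and a methylene group links C1 to C2. A cyano group stands on C5. In partner B the cyano group stands on C6 and the methyl group on C7. Two bonds form, C2-C7 and C1-C6. C5-C9 rises to a double bond, while C2-C5 and C9-C1 each drop to a single bond and C7-C6 drops from a triple to a double bond. In the product, C1 and C2 are the bridgehead carbons, linked by the methylene group, through C6 and C7, and through C9 and C5. Each cyano group stays on its carbon.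

The forecaster mistakenly reasoned that the cyano group on C6 made that carbon the more electrophilic end of the triple bond, when in fact the group makes the far carbon, C7, the more electrophilic end. In line with that mistaken premise, it reasoned that the methyl group on C7 made that end less electrophilic. The forecaster argued that the cyano group on C5 drained density from C2 and left C1 as the more nucleophilic terminus. C1-C6 should therefore be the more advanced bond, with C2-C7 the more stretched of the two. The forecaster expected the cyano group of partner B to lower the barrier. It reasoned that the cyano group of partner A and the methyl group on C7 worked against this in a mismatched pairing. The forecaster judged the transition state central because it pictured long bonds and a ring only partly pyramidalized.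

How far apart are the reacting carbons in the calculation? The optimised structure has a C2-C7 distance of 2.07 Å at the transition state. The forecast of 2.40 Å for C2-C7 turned out 0.33 Å too long. The other forming bond comes in as a C1-C6 distance of 2.47 Å. The forecast of 2.15 Å for C1-C6 turned out 0.32 Å too short. For scale, the path reaches a C2-C7 distance of 1.54 Å at the product end of the path, with a C1-C6 distance of 1.55 Å.

The next question is how far the electrons have moved between these atoms. Here bond orders are Wiberg bond orders in the IAO basis and charges are IAO charges, at B3LYP-D3(BJ)/def2-SVP. The forming bonds appear as C2-C7 with a bond order of 0.41 at the transition state and C1-C6 with a bond order of 0.22. Expressed as progress, C2-C7 has made 41% of its change in bond order, and C1-C6 has made 23% of its change in bond order. The two forming bonds have made 32% of their change in bond order on average. The blind forecast that the transition state would be central does not hold: the saddle point is early. At the transition state, C2-C7 is further along than C1-C6, and along the path the bonds change in one stage.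

The ring of partner A shows C5-C9 with a bond order of 1.30 at the transition state, C2-C5 with a bond order of 1.35 and C9-C1 with a bond order of 1.55. Partner B shows C7-C6 with a bond order of 2.26. The saddle point has a single imaginary frequency of 443i cm-1, and of the stretching of the two forming bonds in the imaginary mode, C2-C7 makes up 75%. Between the two molecules, partner A has given up 0.11 e of charge at the transition state, and partner B has taken up 0.11 e of charge at the transition state.

That leaves the energies. The setting, unless another is named: electronic energy, B3LYP-D3(BJ)/def2-TZVP//B3LYP-D3(BJ)/def2-SVP, the gas phase, with a barrier measured from the separated molecules. On the cost of deforming the two molecules, the electronic distortion energy of partner A at B3LYP-D3(BJ)/def2-SVP in the gas phase, 14.7 kcal/mol, and that of partner B, 13.8 kcal/mol, are about the same. Against this cost stands an electronic interaction energy of -14.7 kcal/mol between the two distorted partners at the transition state at B3LYP-D3(BJ)/def2-SVP in the gas phase. The step as a whole comes with a -30.0 kcal/mol reaction energy in electronic energy between the separate, relaxed molecules of the two sides at B3LYP-D3(BJ)/def2-TZVP//B3LYP-D3(BJ)/def2-SVP in the gas phase.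

How high is the climb? A first figure is a barrier of 13.7 kcal/mol in electronic energy above the separated molecules at B3LYP-D3(BJ)/def2-SVP in the gas phase. The figure for the setting of this discussion is a barrier of 16.5 kcal/mol in electronic energy above the separated molecules at B3LYP-D3(BJ)/def2-TZVP//B3LYP-D3(BJ)/def2-SVP in the gas phase. The blind forecast of 17.0 kcal/mol for the barrier in electronic energy above the separated molecules at B3LYP-D3(BJ)/def2-TZVP//B3LYP-D3(BJ)/def2-SVP in the gas phase turned out 0.5 kcal/mol too high, which counts as a hit.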